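`Cc1ccc([N:1]=[N+:3]=[N-:9])cc1.C/[CH:8]=[CH:5]/C=O>>Cc1ccc([N:1]2[N:3]=[N:9][C@@H:5](C=O)[C@@H:8]2C)cc1` and `C[Si](C)(C)[N:1]=[N+:3]=[N-:9].C/[CH:8]=[CH:5]/C=O>>C[Si](C)(C)[N:1]1[N:3]=[N:9][C@H:5](C=O)[C@H:8]1C`.

The pair shown is made of two reactions of a single class: each time, from left to right as drawn, a 1,3-dipolar cycloaddition of an azide to an alkene.

Note for later: both reactions share the alkene on the left-hand side, with the double bond C8-C5, a methyl group on C8 and a formyl group on C5. Both also share the azide chain of three nitrogens, N1, N3 and N9, drawn with double bonds N1-N3 and N3-N9, a formal plus charge on N3 and a formal minus charge on N9. The left-hand side of each reaction is these two separate molecules. The right-hand side of each is a single molecule holding a ring of five atoms: N1, N3, N9, C5 and C8. Two bonds form, N1-C8 and N9-C5, and these are the bonds the right-hand side has and the left-hand side has not. C8-C5 drops to a single bond. N1-N3 drops to a single bond as well. The formal charges on N3 and N9 are gone on the right-hand side.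

The one change between the reactions is the group on N1. In the 4-methylphenyl member, a ring carbon of that group is bonded to N1. In the trimethylsilyl member, the silicon is bonded to N1. On both sides the group sits directly on N1, an atom whose bonds change. On the left-hand side it stands at the end of the azide chain, and on the right-hand side it stands on a ring atom bonded to N3 and C8.

A reaction energy is, for both members, the difference between the separate, relaxed molecules of the two sides, left-hand side subtracted from right-hand side; only the medium changes; the reaction energies stay electronic and at B3LYP-D3(BJ)/def2-SVP; a difference of 1.0 kcal/mol or less is too close to call; above that, the lower reaction energy is the more negative or less positive one; reactants and products keep their gas-phase structures, and the solvent model is applied to these in a single-point calculation.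

The 4-methylphenyl member's reaction energy in the gas phase amounts to -23.1 kcal/mol, the trimethylsilyl member's to -17.3 kcal/mol; the two differ by 5.8 kcal/mol, with the 4-methylphenyl member the lower.

In a conductor-like polarizable continuum model of acetonitrile, -23.0 kcal/mol is computed as the reaction energy of the 4-methylphenyl member, -16.6 kcal/mol as that of the trimethylsilyl member: a difference of 6.4 kcal/mol, and the 4-methylphenyl member lies lower.

The difference, the trimethylsilyl member's reaction energy less the 4-methylphenyl member's, is what a formal exchange would cost or give: the trimethylsilyl member's reaction forwards together with the 4-methylphenyl member's backwards.

The 4-methylphenyl member's reaction energy shifts by +0.1 kcal/mol between the gas phase and the conductor-like model of acetonitrile; the trimethylsilyl member's shifts by +0.7 kcal/mol; with its sign, the difference is +5.8 kcal/mol before and +6.4 kcal/mol after the change, 0.6 kcal/mol apart.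

Within the class (837 counted pairs from 758 reactions), the median shift of a reaction energy is 1.0 kcal/mol in size, the median change of a difference 0.5 kcal/mol; eight in ten differences change by 1.3 kcal/mol or less; ranking is possible in the gas phase for 574 pairs: in the conductor-like model of acetonitrile the ranking comes out the same in 505, opposite in 8, too close to call in 61; this pair is one of the pairs counted for the class.

Looking ahead to the next pair of this class, the difference in the gas phase is kept as the estimate in the conductor-like model of acetonitrile, with 1.3 kcal/mol either way covering eight cases out of ten; in 505 of the 574 ranked pairs the lower member stays the same; a difference changes by 0.5 kcal/mol in the median, a reaction energy on its own shifts by 1.0 kcal/mol: at least twice as much; agreement between the two settings is counted; the accuracy of the continuum model is a separate matter.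

The rule, applied to this pair, misses by 0.6 kcal/mol, within the 1.3 kcal/mol allowed; the 4-methylphenyl member stays the lower member, in the gas phase and in the conductor-like model of acetonitrile.

How often such an estimate holds was counted on some computed cases of the class; for further cases it may hold less often.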